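At the reactant end of the path, before any bond has started to change, the structures are those on the left of this reaction: `COC[NH2+:7][BH3-:9].C1CC[C:8](=[O:5])C1>>COC[NH:7][BH2:9].C1CC[CH:8]([OH:5])C1`.

The step drawn here, read from left to right, is a transfer of two hydrogens from an amine borane to a carbonyl group.

What is the molecule that gives up the hydrogens? It is `COC[NH2+:7][BH3-:9]`, in which N7 and B9 are joined by a single bond. The drawing puts a formal positive charge on N7 and a formal negative charge on B9.

Which groups sit on those two atoms? N7 carries two hydrogens, one of them H7, and a methylene group that leads through an ether oxygen to a methyl group; taken as a whole, this is a methoxymethyl group. B9 carries three hydrogens, one of them H9, and no other group apart from N7.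

What receives the hydrogens? The other molecule is cyclopentanone, `C1CC[C:8](=[O:5])C1`. Its ring holds five atoms, all of them carbon. C8 is the ring's carbonyl carbon, and O5 is doubly bonded to it. On either side of C8 stands a ring methylene group, and O5 carries nothing apart from C8.

Where does each named hydrogen go? H7 passes from N7 to O5, and H9 passes from B9 to C8. The nitrogen's hydrogen therefore ends on the oxygen, and the boron's hydrogen ends on the carbon.

Which bonds form and which break? Two bonds form: H7-O5 and H9-C8. Two bonds break: H7-N7 and B9-H9. All four belong to the same step, and no further molecule takes part in it.

What happens to the bonds between the heavy atoms? C8-O5 drops to a single bond. B9-N7 is drawn as a single bond on both sides of the reaction, and the formal charges on its two atoms are gone from the product.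

What stands at the product end? One product is `COC[NH:7][BH2:9]`, where N7 keeps its methoxymethyl group and its remaining hydrogen, and B9 keeps its two remaining hydrogens. The other is cyclopentanol, `C1CC[CH:8]([OH:5])C1`, where C8 bears the former H9 and the two ring methylene groups, and O5 bears the former H7.

At B3LYP-D3(BJ)/def2-SVP in the gas phase: electronic energies, counted from the complex of the two partners; a bond's progress is the share made of its change in Wiberg bond order between the path's two ends. This step's barrier is 16.4 kcal/mol and its reaction energy -8.1 kcal/mol. The saddle point in numbers: H7-O5 1.32 Å (bond order 0.33), H9-C8 1.36 Å (bond order 0.44), H7-N7 1.17 Å (bond order 0.56) and B9-H9 1.38 Å (bond order 0.49).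

The 166 steps of its class, computed alike, have a median of 38% for how far the four forming and breaking bonds have come at the saddle point, and eight of ten lie between 34% and 40%; here it is 41% on the mean: this step lies at the upper edge of that span, within a point of its end. Cut in two at their median reaction energy, -16.4 kcal/mol, these steps part so: the more downhill half has its saddle points at a median of 36%, the other half at 39%: in this class the bonds have come less far at the saddle points of the more downhill steps; this step is of the less downhill half. Three classes, computed alike and ordered by their median reaction energies, each with that median and, behind it, the median of how far the bonds have come at its saddle points: a 1,3-dipolar cycloaddition of a nitrile ylide to an imine, 34 steps: -56.4 kcal/mol, 26%; this step's class, 166 steps: -16.4 kcal/mol, 38%; a retro-Diels-Alder loss of an alkyne from a 7-oxanorbornadiene to a furan, 198 steps: +11.1 kcal/mol, 60%. In this step's class the bonds have come within 4 points of the class's median in eight of ten or more of the steps: so much to allow for on a next step of the class; less far the more downhill that next step is.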